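Look at the groups around the reacting atoms in this drawing: `C1CC12[CH:5]=[CH:9][CH:8]=[CH:1]2.C1CC([CH:3]=[O:2])C1>>C1CC([C@H:3]2[C@@H:5]3C4(CC4)[C@@H:1]([CH:8]=[CH:9]3)[O:2]2)C1`. On the left you have a five-membered ring in which C5, C9, C8 and C1 stand in a row. C5 and C1 are both bonded to a spiro carbon, and that carbon also belongs to a cyclopropane ring. On the right, the aldehyde carbon C3 carries a cyclobutyl group and a double bond to O2. As drawn, from left to right, this step is a hetero-Diels-Alder reaction of a diene with a heterodienophile.

What has to change? Two new bonds form, C5-C3 and C1-O2. C3-O2 drops to a single bond, C5-C9 and C8-C1 drop to single bonds, and C9-C8 rises to a double bond. The transition state here is the endo one, and its reacting atoms form a ring of six atoms.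

How high should the climb be? The forecaster reasoned that an aldehyde carrying only an alkyl group would react sluggishly. The forecaster thought that giving up the strong carbonyl pi bond would be costly. The forecaster expected the locked diene ring to need little geometric preparation. And the balance of the whole step? The forecaster argued that two new sigma bonds replacing two pi bonds would pay off. It expected the carbonyl pi bond and the bicyclic cage to eat into that gain. The step should still run downhill, though less so than an all-carbon cycloaddition would.

Now let us turn to the calculation. The level is ωB97M-V/def2-TZVP//B3LYP-D3(BJ)/def2-SVP in the gas phase, the energies are given in electronic energy and a barrier is counted from the separated molecules, unless something else is named. The calculation gives a 21.9 kcal/mol barrier at ωB97M-V/def2-TZVP//B3LYP-D3(BJ)/def2-SVP in the gas phase, in electronic energy, above the separated molecules. As to the height of this climb, the blind forecast of 27.0 kcal/mol for the barrier in electronic energy above the separated molecules at ωB97M-V/def2-TZVP//B3LYP-D3(BJ)/def2-SVP in the gas phase proved 5.1 kcal/mol too high.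

What happens when you leave the bare electronic energy behind? Zero-point energy brings you to a 23.5 kcal/mol barrier at ωB97M-V/def2-TZVP//B3LYP-D3(BJ)/def2-SVP in the gas phase, in electronic energy with zero-point energy, above the separated molecules. Enthalpy comes next, with a 22.7 kcal/mol barrier at ωB97M-V/def2-TZVP//B3LYP-D3(BJ)/def2-SVP in the gas phase, in enthalpy, above the separated molecules. The free energy of activation is the difference in free energy between the transition state and the starting point, the quantity that enters the rate constant of the step. The harmonic treatment gives you a 36.8 kcal/mol barrier at ωB97M-V/def2-TZVP//B3LYP-D3(BJ)/def2-SVP in the gas phase, in free energy (harmonic, 1 atm), above the separated molecules. Treating the low modes after Grimme, you arrive at a 37.1 kcal/mol barrier at ωB97M-V/def2-TZVP//B3LYP-D3(BJ)/def2-SVP in the gas phase, in free energy (low modes after Grimme, 1 atm), above the separated molecules. Change the standard state and you have a 35.0 kcal/mol barrier at ωB97M-V/def2-TZVP//B3LYP-D3(BJ)/def2-SVP in the gas phase, in free energy (harmonic, 1 M), above the separated molecules. With both choices made, you read a 35.2 kcal/mol barrier at ωB97M-V/def2-TZVP//B3LYP-D3(BJ)/def2-SVP in the gas phase, in free energy (low modes after Grimme, 1 M), above the separated molecules.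

And where do you start counting? The two partners form a complex at the reactant end of the path, and this minimum is a starting point of its own. In electronic energy it gives you a 27.7 kcal/mol barrier at ωB97M-V/def2-TZVP//B3LYP-D3(BJ)/def2-SVP in the gas phase, in electronic energy, above the complex of the two partners. In free energy you find a 32.1 kcal/mol barrier at ωB97M-V/def2-TZVP//B3LYP-D3(BJ)/def2-SVP in the gas phase, in free energy (harmonic, 1 M), above the complex of the two partners.

Where does the step lead? The step has a reaction energy of -7.9 kcal/mol at ωB97M-V/def2-TZVP//B3LYP-D3(BJ)/def2-SVP in the gas phase, in electronic energy, between the separate, relaxed molecules of the two sides. The blind forecast of -15.0 kcal/mol for the reaction energy in electronic energy between the separate, relaxed molecules of the two sides at ωB97M-V/def2-TZVP//B3LYP-D3(BJ)/def2-SVP in the gas phase proved 7.1 kcal/mol too low. The path has a reaction energy of -2.1 kcal/mol at ωB97M-V/def2-TZVP//B3LYP-D3(BJ)/def2-SVP in the gas phase, in electronic energy, between the minima at the two ends of the path. The same path shows a reaction energy of 2.4 kcal/mol at B3LYP-D3(BJ)/def2-SVP in the gas phase, in electronic energy, between the minima at the two ends of the path.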